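`C[CH3:8].[H]/N=[C:9](\C)[NH2:7]`

In ethane, the reacting carbon C8 bears a methyl group and two hydrogens besides H8. In acetamidine, the reacting carbon C9 bears a methyl group, a double bond to the imine nitrogen and a single bond to N7, the nitrogen of the amino group with its two hydrogens. The reaction as drawn is `C[CH3:8].[H]/N=[C:9](\C)[NH2:7]>>[H]/N=[C:9](\C)[CH2:8]C.[NH3:7]`. This step is classed by the bonds that change in it: a carbon-carbon bond forms, a hydrogen-nitrogen bond forms, a carbon-hydrogen bond breaks and a carbon-nitrogen bond breaks; the other members are steps that start from two molecules, taken from a public data set and computed anew, that share this pattern. The sorting looks at the changing bonds and at which of them share an atom, at nothing beyond in the molecules; the members hold up to 10 non-hydrogen atoms. Both starting molecules are neutral, and no formal charge is drawn on either side of the arrow. C8 is a saturated carbon with four single bonds, and H8 is one of the six hydrogens of ethane. The imine nitrogen carries one hydrogen, and C9 is the one carbon of acetamidine bonded to nitrogen. H8 passes from C8 to N7: C8-H8 breaks and N7-H8 forms. C9 parts with N7 and takes up C8 in its place: C9-N7 breaks and C9-C8 forms. At the saddle point the reacting atoms C8, H8, N7 and C9 form a ring of four atoms. In the new imine, C9 bears the methyl group, the imine nitrogen and an ethyl group attached through C8, while N7 now bears three hydrogens, the former H8 among them, as ammonia. Counted from the separated molecules: electronic energies, gas phase, geometries from B3LYP-D3(BJ)/def2-SVP throughout. At B3LYP/def2-SVP this step's barrier is 85.8 kcal/mol, at B3LYP-D3(BJ)/def2-SVP 79.7 kcal/mol: a move by -6.1 kcal/mol. That move has a median of -6.1 kcal/mol in its class (130 steps computed alike) and runs from -7.7 kcal/mol to -4.8 kcal/mol in eight of ten: this step lies inside that span. A next step of this class computed alike: its barrier at B3LYP/def2-SVP plus the class's median, give or take 1.6 kcal/mol, is what to expect at B3LYP-D3(BJ)/def2-SVP: it held in eight of ten or more of these steps. With nothing added this step's barriers at B3LYP/def2-SVP and at B3LYP-D3(BJ)/def2-SVP lie 6.1 kcal/mol apart; adding the median gives 79.7 kcal/mol and leaves 0.0 kcal/mol: within the allowance. This step belongs to the 130 steps counted.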